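`Brc1cccc(-c2on[c:1]([NH:2][C:6](=[O:3])[CH:4]3CCN(C/C=C/c4ccccc4)CC3)[cH:5]2)c1`

C4 sits on the carbonyl carbon C6, and C4 belongs to a piperidine ring whose nitrogen carries a cinnamyl chain. O3 sits on C6 as well. N2 carries H2 and C1, and C1 belongs to an isoxazole ring with a bromophenyl group at its far end. Here is the whole molecule: `Brc1cccc(-c2on[c:1]([NH:2][C:6](=[O:3])[CH:4]3CCN(C/C=C/c4ccccc4)CC3)[cH:5]2)c1` I read the moving part at once: it is C6-N2. No bond forms or breaks: this is a rotation about the bond from carbon to nitrogen in an N-aryl amide. I follow the atoms on N2 around the carbonyl. In the form it leaves C1 stands on the side of O3, and in the form it reaches H2 does. Coordinates and energies come from OrbMol v2, a neural network potential.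

The forecaster saw the kind of step, the drawing and a short note on the start, and no number. It reasoned that the start was the usual extended secondary amide, with the isoxazole away from branched C4 and the hydrogen on C5 in weak contact with O3. It judged that the end pushed the isoxazole against C4, forcing the ring out of the amide plane and costing conjugation, that contact and some dipole alignment, and it placed the end somewhat above the start. It traced the barrier mainly to breaking the overlap between the lone pair on N2 and the carbonyl. It reasoned that the electron-poor isoxazole competed for that lone pair, which lowered the barrier against an alkyl amide, and that the gas phase gave the polar planar form no help. It pictured N2 pyramidalising at the saddle point and the axis stretching toward a single bond.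

Now I turn to the numbers. Counting starts at the starting form, with gas-phase electronic energy, if nothing else is said. I take the climb first, and it costs a barrier of 17.5 kcal/mol in electronic energy. The path was followed from one starting conformer. I set the forecast beside it. The guess of 16.0 kcal/mol for the barrier in electronic energy ended up 1.5 kcal/mol too low. I also note 17.0 kcal/mol as the free energy of activation at 298 K and one atmosphere (low modes after Grimme) and a barrier of 13.9 kcal/mol in electronic energy for the way back. Then I compare the two minima. The second minimum sits 3.6 kcal/mol above the first in electronic energy. The guess for the end minus the start in electronic energy, 4.0 kcal/mol, proved 0.4 kcal/mol too high. In free energy at 298 K, end minus start is 3.9 kcal/mol.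

Now I read the geometry. C6-N2 comes to 1.46 Å at the saddle, against 1.37 Å in the form it leaves and 1.39 Å in the form it reaches. For the axis at the saddle point the forecast was 1.44 Å, 0.02 Å too short. I check N2 next. The sum of the three bond angles at N2 reads about 340° in the transition state, against 360° in the form it leaves and 360° in the form it reaches. Then I follow the dihedral angles. The dihedral angle O3-C6-N2-H2 reads 76° at the saddle, against about 180° in the form it leaves and about 0° in the form it reaches. The dihedral angle O3-C6-N2-C1 goes from about 0° through -55° at the saddle to about 175°. At the saddle point both groups on N2 lean toward O3, one on each face of the carbonyl plane. What else moves? The group joined through N2-C1 turns as well. In the form it leaves the twist about N2-C1 (zero when flat) is about 0°, at the saddle point about 30°, in the form it reaches about 10°. A turn about C6-C4 comes with the motion. C6-C4 runs from 1.51 Å through 1.50 Å at the saddle to 1.51 Å. I end with the limits of this path. Only one of the two ways over the top was calculated. Then a word on the numbers themselves. OrbMol v2 imitates ωB97M-V in def2-TZVPD.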